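The structure is `COc1c[c:3](-[c:12]2[n:10]c[n:14]([CH3:1])[c:13]2-[c:5]2[c:8]([S:7][CH3:6])ccc[cH:11]2)[cH:9]c(OC)c1OC`. At its far end lies a benzene ring carrying methoxy groups on adjacent atoms, with C9 holding a ring hydrogen beside C3. Through C3 this ring is bonded to C12 of an imidazole ring. From C12 the walk passes along the ring to C13, which is bonded to C5 of a further benzene ring, and on that ring the sulfur S7 leads out to the methyl carbon C6. Start and end are drawn alike, with no bond formed or broken, and C13-C5 is the moving part. The motion is the passage of two linked aromatic rings through a common plane. Around C13-C5, N14 bears a methyl group, C12 bears an aryl ring, C11 bears a hydrogen and C8 bears a sulfur substituent. The neural network potential OrbMol v2 gave both energies and geometries. In the flat form C12 lines up with C11, and N14 with C8. The drawing fixes the bonds and leaves the shape open. How far do the ring planes swing on the way, which atoms meet along each edge, and what else moves with the axis? What energy does the passage take, and do its ends differ? In the first minimum the angle between the two ring planes is about 75°, at the saddle point 6°, in the second minimum about 80°. The torsion C12-C13-C5-C8 measures 178° at the saddle point. At the transition state C13-C5 stands at 1.50 Å; it is 1.48 Å in the first minimum and 1.48 Å in the second minimum. The potential was trained to match ωB97M-V in def2-TZVPD. On the edge where C12 faces C11, the closest contact at the transition state is C3···H11 at 2.14 Å, and where N14 passes C8, the nearest approach is H1···H6 at 2.29 Å. The group joined through C3-C12 turns as well. A turn about C8-S7 comes with the motion, and at the saddle point the dihedral angle C5-C8-S7-C6 comes to 67°. The zero is the starting form, with gas-phase electronic energy, if nothing else is said. The path crosses a saddle point 26.5 kcal/mol above the start in electronic energy, and 27.8 kcal/mol as the free energy of activation at 298 K (Grimme's treatment of low modes) stands for the same passage. The barrier rests on one starting conformer. The end minus the start is 0.3 kcal/mol in electronic energy, too little to call one the lower. In free energy at 298 K the end lies at 0.4 kcal/mol against the start. A second flat form, C12 beside C8, was left out.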